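The forecaster could see the two structures, the bonds that change, the level of theory and the medium, and it could see no number of the calculation. The step as drawn is `CC[C:3](=O)[N:1](C)/[CH:5]=[N:8]/c1ccc(F)cc1>>CC[C:3](=O)[N:8](c1ccc(F)cc1)/[CH:5]=[N:1]/C`. The step drawn here, read from left to right, is a 1,3-shift of an acyl group between the two nitrogens of an amidine. In the reactant the acyl carbon C3 stands on N1, and N1 also bears the methyl group. C5 carries one hydrogen and is double-bonded to N8, and N8 bears the fluorophenyl ring. In the product C3 stands on N8, and C5 is double-bonded to N1. Thus C3-N8 forms and C3-N1 breaks, while N1-C5 rises to a double bond and C5-N8 drops to a single bond.

The forecaster reasoned that C3, N1, C5 and N8 would all be bonded at once in a cyclic arrangement. It reasoned that the migrating carbonyl carbon would have to become roughly tetrahedral. The oxygen should then be pulled out of conjugation with both nitrogens at a cost in energy. The forecaster thought the methyl on N1 would keep that nitrogen a good donor and make its amide bond costly to break. The para fluorine was thought to make N8 a slightly poorer nucleophile and so to raise the barrier a little. The forecaster judged that these costs would fix the height of the barrier. The forecaster thought the fluorophenyl ring on N8 would weaken the new amide bond and leave the product slightly less stable than the reactant. It reasoned that the breaking bond should therefore be marginally shorter than the forming one at the saddle point, but this mistakenly runs Hammond's postulate backwards, since a less stable product implies a later, more product-like saddle point. Both partial bonds should be clearly longer than a normal amide bond and much shorter than a nonbonded contact. The forecaster reasoned that two nitrogens on the same amidine carbon would keep the arrangement close to symmetric. The forecaster expected C3 to sit nearly midway between N1 and N8 and concluded that the transition state would be central.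

The calculation takes up these points one at a time. Unless the sentence names something else, read every energy as electronic energy at B3LYP-D3(BJ)/def2-TZVP on geometries from B3LYP-D3(BJ)/def2-SVP in the gas phase and every barrier as measured from the reactant at its lowest located minimum. The height of the step comes out as a 38.3 kcal/mol barrier in electronic energy above the reactant at its lowest located minimum at B3LYP-D3(BJ)/def2-TZVP//B3LYP-D3(BJ)/def2-SVP in the gas phase. The blind forecast of 30.0 kcal/mol for the barrier in electronic energy above the reactant at its lowest located minimum at B3LYP-D3(BJ)/def2-TZVP//B3LYP-D3(BJ)/def2-SVP in the gas phase proved 8.3 kcal/mol too low.

The geometry comes next. The path starts with C3-N1 at 1.41 Å at the reactant end of the path, and the optimised saddle point has C3-N1 at 1.82 Å at the transition state. The forecast of 1.92 Å for C3-N1 proved 0.10 Å too long, which counts as a hit. On the other side of C3 the path ends with C3-N8 at 1.42 Å at the product end of the path. The saddle point has C3-N8 at 1.76 Å at the transition state; the forecast of 1.98 Å for C3-N8 proved 0.22 Å too long. Side by side, C3-N8 at the transition state, 1.76 Å, is shorter than C3-N1, 1.82 Å. The guess that the breaking bond would be the shorter of the two does not hold.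

The motion across this point is a single mode, with a single imaginary frequency of 311i cm-1. C3-N8 makes up 42% of the stretching of the two forming and breaking bonds in the imaginary mode, and C3-N1 makes up 58% of the stretching of the two forming and breaking bonds in the imaginary mode.

The electronic structure of the saddle point remains. By bond order is meant the Wiberg bond order in the IAO basis, by charge the IAO charge, at B3LYP-D3(BJ)/def2-SVP. C3 has a charge of 0.43 e on C3 at the reactant end of the path and a charge of 0.45 e on C3 at the transition state. N1 has a charge of -0.15 e on N1 at the reactant end of the path and a charge of -0.24 e on N1 at the transition state. N8 has a charge of -0.31 e on N8 at the reactant end of the path and a charge of -0.23 e on N8 at the transition state. Around C3 the calculation has C3-N8 with a bond order of 0.55 and C3-N1 with a bond order of 0.50. Within the amidine unit it has N1-C5 with a bond order of 1.52 and C5-N8 with a bond order of 1.38. C3-N8 stands at 51% of its change in bond order, and C3-N1 stands at 55% of its change in bond order. The two forming and breaking bonds have made 53% of their change in bond order on average, and the step has a synchronicity of 0.96 at the transition state. At the transition state, C3-N1 and C3-N8 are about equally far along. As to the look of the transition state, the blind forecast that the transition state would be central holds: the saddle point is central.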